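Notes on what sits at the reacting atoms in `COC(=O)CC[CH:6]=[O+:4][BH3-:7]>>COC(=O)CC[CH2:6][O:4][BH2:7]`: C6 carries one hydrogen of its own and a chain of two methylene groups ending in a methyl ester, O4 carries just C6 and B7, and B7 carries three hydrogens, one of them named H7.

The step drawn here, read from left to right, is a hydride shift from boron to carbon in the Lewis adduct of a borane and a carbonyl compound.

As drawn, C6-O4 is a double bond, and O4 is tied to B7 by a single bond. O4 has a formal plus charge and B7 a formal minus charge, which leaves the molecule neutral overall. C6 has three neighbours here: its hydrogen, the first methylene of the chain, and O4. There's no ring anywhere in the molecule; it's an open chain from the methyl group of the ester out to boron. The ester group has no named atoms, its carbonyl carbon stands two methylene groups away from C6, and it is drawn unchanged on both sides.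

H7 starts on B7, and B7 is two bonds from C6 by way of O4. H7 is the one atom that changes partner, and the C6, O4, B7 skeleton stays connected throughout. B7-H7 breaks and H7-C6 is the new bond. C6-O4 drops to a single bond. B7-O4 is drawn single on both sides.

In the product the formal charges are gone, C6 bears two hydrogens, the former H7 being one of them, and B7 bears two hydrogens.

Geometries from B3LYP-D3(BJ)/def2-SVP; on them electronic energies in the gas phase, barriers from the reactant at its lowest located minimum.

This step's barrier reads 18.4 kcal/mol at B3LYP-D3(BJ)/def2-SVP and 16.9 kcal/mol at ωB97M-V/def2-TZVP, a move by -1.5 kcal/mol.

Over 151 steps of the class, computed alike, that change has a median of -1.7 kcal/mol; its middle eight tenths run from -2.6 kcal/mol to -0.8 kcal/mol: this step lies inside that span.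

A next step of this class computed alike: its barrier at B3LYP-D3(BJ)/def2-SVP plus the class's median, give or take 0.9 kcal/mol, is what to expect at ωB97M-V/def2-TZVP: it held in eight of ten or more of these steps.

For this step too the sum came within the allowance: 16.7 kcal/mol, 0.2 kcal/mol from its barrier at ωB97M-V/def2-TZVP; without the median added the miss is 1.5 kcal/mol; this step is one of the 151 steps counted.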